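A: The forecaster could see the structures and the bonds that change, but it could see no number of the calculation. The drawing is `c1(ccc(OC(c2cc[c:5](c(N)c2)[O-:2])=O)cc1)C=C.C=C[CH2:8][Br:3]>>c1c(N)[c:5]([O:2][CH2:8]C=C)ccc1C(=O)Oc1ccc(C=C)cc1.[Br-:3]`.

B: What does the drawing commit us to?

A: The substrate bears the anionic oxygen O2 on ring carbon C5, and the allyl bromide bears Br3 on C8. O2-C8 forms and C8-Br3 breaks. What happens here is a halide displacement at carbon by an aryloxide.

B: How did the forecaster rate the oxygen?

A: The forecaster reasoned that the substrate was a fairly poor nucleophile for an anion. It expected the ester group para to the oxygen to draw charge out of the ring. It thought the ortho amino group would donate weakly.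

B: And the carbon under attack?

A: The forecaster judged the allylic carbon a favorable center. It expected the adjacent vinyl π system to lower the transition state relative to a simple alkyl bromide. It thought bromide a good leaving group.

B: What would all that give for the barrier and the two bonds?

A: The forecaster reasoned from those points to a single figure for the free-energy barrier. It expected a moderately exothermic step. It reasoned that the transition state would be slightly early to about central. It expected a stretched carbon-bromine bond and an oxygen-carbon bond longer than the final ether bond.

B: Now the calculation. What stands behind its numbers?

A: The source of the geometries and energies is OrbMol v2 (a neural network potential). Numbers mean gas-phase free energy (1 atm, 298 K, Grimme's treatment of low modes), measured from the complex of both partners, unless said otherwise.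

B: How high is the step?

A: The step comes with a barrier that comes to 14.4 kcal/mol. The blind forecast of 11.0 kcal/mol for the barrier turned out 3.4 kcal/mol too low. The path began from a single starting conformer.

B: And the breaking bond?

A: The calculated structures have a C8-Br3 length of 1.98 Å at the path's start and C8-Br3 measuring 2.50 Å at the transition state. The forecast of 2.38 Å for C8-Br3 turned out 0.12 Å too short.

B: What does the geometry around C8 show?

A: The three reacting atoms make an angle O2-C8-Br3 of 166° at the transition state.

B: What do the bonds look like at that saddle point?

A: GFN2-xTB supplied charges and Wiberg bond orders. Bond by bond, the computation returns an O2-C8 bond order of 0.30 in the transition state and a C8-Br3 bond order of 0.44. For the link from the ring to the oxygen there is a C5-O2 bond order of 1.32.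

B: Where does the charge sit?

A: The substrate has given up charge at the transition state, and the allyl bromide has taken up charge at the saddle point.

B: And the new bond to oxygen?

A: The ether linkage has O2-C8 at 1.42 Å at the path's end and O2-C8 measuring 2.05 Å in the transition structure. The forecast of 2.02 Å for O2-C8 was 0.03 Å too short. The potential was trained to match ωB97M-V with def2-TZVPD.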